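`C1CC([CH2:11]/[CH:2]=[CH:4]\[CH:8]=[CH:6]/[CH:5]=[CH2:3])C1>>C1CC(/[CH:11]=[CH:2]/[CH:4]=[CH:8]\[CH:6]=[CH:5]/[CH3:3])C1`

`Brc1ccc([CH2:11]/[CH:2]=[CH:4]\[CH:8]=[CH:6]/[CH:5]=[CH2:3])cc1>>Brc1ccc(/[CH:11]=[CH:2]/[CH:4]=[CH:8]\[CH:6]=[CH:5]/[CH3:3])cc1`

Each of the two reactions drawn here, read from left to right, is a [1,7]-sigmatropic hydrogen shift.

The two structures differ in one group alone: C11 carries a cyclobutyl group in the cyclobutyl member and a 4-bromophenyl group in the 4-bromophenyl member. The cyclobutyl group is a saturated ring of four carbons; the 4-bromophenyl group is a benzene ring bearing one bromine. The bromine stands on the ring carbon para to the carbon bonded to C11. The rest of the drawing is shared. Each reactant is an open-chain triene whose seven-carbon chain runs C11, C2, C4, C8, C6, C5, C3. C11 is a saturated carbon carrying H11 and the varied group, and C3 is the methylene end. In both reactions the H11-C11 bond breaks and the H11-C3 bond forms, so H11 passes from one end of the chain to the other. C11-C2, C4-C8 and C6-C5 each rise to a double bond. C2-C4, C8-C6 and C5-C3 each drop to a single bond. The varied group thus sits directly on an atom that loses a bond, C11. Each product is again an open-chain triene, now with a methyl group at C3 and the varied group on a double-bond carbon, C11.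

The energies at both levels rest on the geometries optimised at B3LYP-D3(BJ)/def2-SVP; all barriers here are electronic energies in the gas phase; either member's barrier starts from the reactant at its lowest located minimum; no lower barrier is named where the two lie within 1.0 kcal/mol. The barriers at M06-2X/def2-TZVP are 25.6 kcal/mol for the cyclobutyl member and 23.5 kcal/mol for the 4-bromophenyl member, a gap of 2.1 kcal/mol with the 4-bromophenyl member as the lower. At ωB97M-V/def2-TZVP the barrier is 26.9 kcal/mol for the cyclobutyl member and 25.0 kcal/mol for the 4-bromophenyl member, a gap of 1.9 kcal/mol with the 4-bromophenyl member as the lower. The change from M06-2X/def2-TZVP to ωB97M-V/def2-TZVP moves the cyclobutyl member's barrier by +1.3 kcal/mol and the 4-bromophenyl member's by +1.5 kcal/mol; the 4-bromophenyl member's barrier less the cyclobutyl member's makes a gap of -2.1 kcal/mol before the change and of -1.9 kcal/mol after, a move of 0.2 kcal/mol. For the 164 pairs counted in this class, which 66 reactions make up, by size, the median move is 1.4 kcal/mol for a barrier and 0.2 kcal/mol for a gap, and eight gaps of ten move by 0.4 kcal/mol or less; 97 of the pairs have a gap that is called at M06-2X/def2-TZVP: at ωB97M-V/def2-TZVP the order is kept in 87 of these, turned round in none and too close to call in 10; the count takes in this pair too. Should a further pair of this class come up, the gap at M06-2X/def2-TZVP stands for the gap at ωB97M-V/def2-TZVP, give or take 0.4 kcal/mol in eight cases of ten; a barrier by itself moves by 1.4 kcal/mol in the median, at least twice as far as a gap (0.2 kcal/mol); these numbers leave aside how near either level comes to the truth. Here the gap moves by 0.2 kcal/mol, which is within the allowance of 0.4 kcal/mol; the order of the two holds, with the 4-bromophenyl member the lower at M06-2X/def2-TZVP as at ωB97M-V/def2-TZVP.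

How often such an estimate holds was counted on some computed cases of the class; for further cases it may hold less often.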